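What sits on the carbons that have to react? In `C[c:1]1[n:10][n:5][cH:4][n:3][n:6]1.COB(OC)[C:9]#[CH:8]>>COB(OC)[C:9]1=[CH:8][C@@H:4]2[N:5]=[N:10][C@@:1]1(C)[N:6]=[N:3]2` the ring carbon C1 carries a methyl group and the ring carbon C4 carries a hydrogen, while on the alkyne C9 carries the boron atom with its two methoxy groups and C8 carries a hydrogen. The ring holds six atoms, in the order C1, N10, N5, C4, N3, N6. Two new bonds form: C1-C9 joins the methyl-bearing carbon to the boron-bearing carbon, and C4-C8 joins the two carbons that carry hydrogen. The four ring bonds to carbon, C1-N6, C1-N10, N3-C4 and N5-C4, each drop to a single bond. N6-N3 and N10-N5 each rise to a double bond. C9-C8, a triple bond as drawn, is a double bond in the product, and it bridges C1 and C4 across the old ring.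

The step drawn here, read from left to right, is a Diels-Alder reaction of an azine with an alkyne.

What has to be known about any barrier for this step? First, the level it belongs to. The saddle point and the minima on both sides were optimised at B3LYP-D3(BJ)/def2-SVP, and every other level is a single point on those structures. How high is the saddle point, then, and how far does that figure differ from level to level? From here on, unless the sentence names something else, read every energy as electronic energy at B3LYP-D3(BJ)/def2-SVP in the gas phase and every barrier as measured from the separated molecules.

The step has a barrier of 10.2 kcal/mol above the separated molecules, in electronic energy at B3LYP-D3(BJ)/def2-SVP in the gas phase. The first single point brings a barrier of 21.0 kcal/mol above the separated molecules, in electronic energy at B3LYP/def2-SVP//B3LYP-D3(BJ)/def2-SVP in the gas phase. The second brings a barrier of 14.1 kcal/mol above the separated molecules, in electronic energy at B3LYP-D3(BJ)/def2-TZVP//B3LYP-D3(BJ)/def2-SVP in the gas phase. A third supplies a barrier of 13.8 kcal/mol above the separated molecules, in electronic energy at ωB97X-D/def2-SVP//B3LYP-D3(BJ)/def2-SVP in the gas phase. A fourth supplies a barrier of 17.3 kcal/mol above the separated molecules, in electronic energy at ωB97X-D/def2-TZVP//B3LYP-D3(BJ)/def2-SVP in the gas phase. The fifth yields a barrier of 15.4 kcal/mol above the separated molecules, in electronic energy at ωB97M-V/def2-TZVP//B3LYP-D3(BJ)/def2-SVP in the gas phase.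

A sceptic also asks about the two ends of the path: what energy separates the reactants from the product? The optimised structures give a -36.1 kcal/mol reaction energy between the separate, relaxed molecules of the two sides, in electronic energy at B3LYP-D3(BJ)/def2-SVP in the gas phase. The single points, in the same sequence, begin with a -26.7 kcal/mol reaction energy between the separate, relaxed molecules of the two sides, in electronic energy at B3LYP/def2-SVP//B3LYP-D3(BJ)/def2-SVP in the gas phase and a -30.5 kcal/mol reaction energy between the separate, relaxed molecules of the two sides, in electronic energy at B3LYP-D3(BJ)/def2-TZVP//B3LYP-D3(BJ)/def2-SVP in the gas phase. Next stand a -38.0 kcal/mol reaction energy between the separate, relaxed molecules of the two sides, in electronic energy at ωB97X-D/def2-SVP//B3LYP-D3(BJ)/def2-SVP in the gas phase and a -33.1 kcal/mol reaction energy between the separate, relaxed molecules of the two sides, in electronic energy at ωB97X-D/def2-TZVP//B3LYP-D3(BJ)/def2-SVP in the gas phase. The series closes with a -34.6 kcal/mol reaction energy between the separate, relaxed molecules of the two sides, in electronic energy at ωB97M-V/def2-TZVP//B3LYP-D3(BJ)/def2-SVP in the gas phase.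

How large is each gap between a single point and the barrier at the level of the geometry? Take them in the same sequence. From B3LYP-D3(BJ)/def2-SVP to B3LYP/def2-SVP//B3LYP-D3(BJ)/def2-SVP the barrier, counted from the separated molecules, rises by 10.8 kcal/mol; both barriers are in electronic energy in the gas phase. Next, from B3LYP-D3(BJ)/def2-SVP to B3LYP-D3(BJ)/def2-TZVP//B3LYP-D3(BJ)/def2-SVP the barrier, counted from the separated molecules, rises by 3.9 kcal/mol; both barriers are in electronic energy in the gas phase. For the third, from B3LYP-D3(BJ)/def2-SVP to ωB97X-D/def2-SVP//B3LYP-D3(BJ)/def2-SVP the barrier, counted from the separated molecules, rises by 3.6 kcal/mol; both barriers are in electronic energy in the gas phase. For the fourth, from B3LYP-D3(BJ)/def2-SVP to ωB97X-D/def2-TZVP//B3LYP-D3(BJ)/def2-SVP the barrier, counted from the separated molecules, rises by 7.1 kcal/mol; both barriers are in electronic energy in the gas phase. And for the fifth, from B3LYP-D3(BJ)/def2-SVP to ωB97M-V/def2-TZVP//B3LYP-D3(BJ)/def2-SVP the barrier, counted from the separated molecules, rises by 5.2 kcal/mol; both barriers are in electronic energy in the gas phase.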